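`C/[N+:8]([O-:1])=[CH:7]/C1CC1.N#C/[CH:3]=[CH:5]/C#N`

Two bonds have to form here, C7-C3 and O1-C5, and you can find both in `C/[N+:8]([O-:1])=[CH:7]/C1CC1.N#C/[CH:3]=[CH:5]/C#N>>C[N:8]1[O:1][C@H:5](C#N)[C@@H:3](C#N)[C@H:7]1C1CC1`. No bond in the drawing has to break outright, but C7-N8 drops to a single bond and C3-C5 drops to a single bond. As drawn, from left to right, this step is a 1,3-dipolar cycloaddition of a nitrone to an alkene.

Now look at what the atoms carry. N8 bears a methyl group as well as O1, C7 bears the cyclopropyl ring, and C3 and C5 each bear a cyano group. O1, N8, C7, C3 and C5 end up in the ring of the product.

So what is open? How high is the saddle point above the separated molecules, and how much does that number depend on the level you ask? The saddle point and the minima on both sides were optimised at B3LYP-D3(BJ)/def2-SVP, and every other level below is a single point on those geometries. The level is B3LYP-D3(BJ)/def2-SVP in the gas phase, the energies are given in electronic energy and a barrier is counted from the separated molecules, unless something else is named.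

How high, then? The calculation gives a barrier of 2.3 kcal/mol in electronic energy above the separated molecules at B3LYP-D3(BJ)/def2-SVP in the gas phase. And the two ends of the step? The step carries a -24.1 kcal/mol reaction energy in electronic energy between the separate, relaxed molecules of the two sides at B3LYP-D3(BJ)/def2-SVP in the gas phase.

Now change the basis set alone and keep everything else. Going from B3LYP-D3(BJ)/def2-SVP to B3LYP-D3(BJ)/6-31G(d)//B3LYP-D3(BJ)/def2-SVP, in electronic energy in the gas phase, moves the barrier, counted from the separated molecules, by 0.4 kcal/mol: the two values count as about the same. What do you find for this saddle point, counted from each starting point? It has a barrier of 1.9 kcal/mol in electronic energy above the separated molecules at B3LYP-D3(BJ)/6-31G(d)//B3LYP-D3(BJ)/def2-SVP in the gas phase and a barrier of 14.1 kcal/mol in electronic energy above the complex of the two partners at B3LYP-D3(BJ)/6-31G(d)//B3LYP-D3(BJ)/def2-SVP in the gas phase. The depth of the complex is no sharp number here: in a double-zeta basis close partners borrow each other's basis functions, and that lowers both the complex and the transition state by a few kcal/mol against the separated molecules. For the two ends of the step, you get a -25.0 kcal/mol reaction energy in electronic energy between the separate, relaxed molecules of the two sides at B3LYP-D3(BJ)/6-31G(d)//B3LYP-D3(BJ)/def2-SVP in the gas phase.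

What about a level with another functional and another basis set? Here the saddle point carries a barrier of 4.9 kcal/mol in electronic energy above the separated molecules at M06-2X/6-311+G(d,p)//B3LYP-D3(BJ)/def2-SVP in the gas phase, and the step carries a -30.0 kcal/mol reaction energy in electronic energy between the separate, relaxed molecules of the two sides at M06-2X/6-311+G(d,p)//B3LYP-D3(BJ)/def2-SVP in the gas phase. Going from B3LYP-D3(BJ)/def2-SVP to M06-2X/6-311+G(d,p)//B3LYP-D3(BJ)/def2-SVP, in electronic energy in the gas phase, raises the barrier, counted from the separated molecules, by 2.6 kcal/mol.

And the next level along? You read a barrier of 5.3 kcal/mol in electronic energy above the separated molecules at PBE0-D3(BJ)/def2-TZVP//B3LYP-D3(BJ)/def2-SVP in the gas phase, beside a -25.6 kcal/mol reaction energy in electronic energy between the separate, relaxed molecules of the two sides at PBE0-D3(BJ)/def2-TZVP//B3LYP-D3(BJ)/def2-SVP in the gas phase. Going from B3LYP-D3(BJ)/def2-SVP to PBE0-D3(BJ)/def2-TZVP//B3LYP-D3(BJ)/def2-SVP, in electronic energy in the gas phase, raises the barrier, counted from the separated molecules, by 3.0 kcal/mol.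

One level remains. It yields a barrier of 9.2 kcal/mol in electronic energy above the separated molecules at ωB97X-D/def2-TZVP//B3LYP-D3(BJ)/def2-SVP in the gas phase, beside a -25.1 kcal/mol reaction energy in electronic energy between the separate, relaxed molecules of the two sides at ωB97X-D/def2-TZVP//B3LYP-D3(BJ)/def2-SVP in the gas phase. Going from B3LYP-D3(BJ)/def2-SVP to ωB97X-D/def2-TZVP//B3LYP-D3(BJ)/def2-SVP, in electronic energy in the gas phase, raises the barrier, counted from the separated molecules, by 6.9 kcal/mol.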